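To the forecaster the first sight would be a ring coming apart into two molecules: `COC(=O)O[C:9]1=[CH:5][C@@H:3](C)[O:6][C:1](=O)[CH2:2]1>>COC(=O)O[C:9](/[CH:5]=[CH:3]/C)=[CH2:2].O=[C:1]=[O:6]`. As drawn, from left to right, this step is a retro-hetero-Diels-Alder loss of carbon dioxide from a 3,6-dihydro-2-pyranone to a diene.

Let us read the left side of the board atom by atom, the way anybody with a marker would. The ring holds six atoms: C9, C5, C3, O6, C1 and C2. C9 and C5 share the drawn double bond, and C9 also carries the oxygen of the methyl carbonate group. C3 bears a methyl group and one hydrogen, and it is joined to the ring oxygen O6. C1 is the carbonyl carbon of the lactone, and C2 is the methylene that links C1 to C9. On the right side we have a diene that keeps the carbonate oxygen on C9, and beside it carbon dioxide. Two bonds break, C2-C1 and C3-O6. C2-C9 rises to a double bond, C5-C3 rises to a double bond, O6-C1 rises to a double bond, and C9-C5 drops to a single bond.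

Now we retrace the forecaster's reasoning. The forecaster reasoned that this step would be thermally demanding because two strong bonds would have to stretch at once. The forecaster thought that the methyl group on C3 should let that carbon tolerate partial positive charge as C3-O6 lengthens. That charge should spread over C3, C5 and C9, where the carbonate oxygen on C9 could donate into it. Negative charge should stay on the departing carboxylate fragment. The forecaster concluded that C3-O6 should stretch a great deal. C2-C1 should get less electronic help and should lengthen only moderately. The forecaster pictured both bonds stretched with the two products still unfinished, and it reasoned that the transition state should stand in the middle of the path.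

We can now go through the calculation item by item, taking the height of the climb, then the two lengths, then the place of the saddle point on the path. One convention goes on the corner of the board: energies are given in electronic energy at ωB97X-D/def2-SVP//B3LYP-D3(BJ)/def2-SVP in the gas phase, unless something else is named, and a barrier is counted from the minimum at the reactant end of the path.

How high is the climb? The calculation gives a barrier in electronic energy above the minimum at the reactant end of the path at ωB97X-D/def2-SVP//B3LYP-D3(BJ)/def2-SVP in the gas phase that comes to 40.7 kcal/mol. The blind forecast of 32.0 kcal/mol for the barrier in electronic energy above the minimum at the reactant end of the path at ωB97X-D/def2-SVP//B3LYP-D3(BJ)/def2-SVP in the gas phase came out 8.7 kcal/mol too low. For the balance between the two ends, we write down a reaction energy of 3.9 kcal/mol in electronic energy between the minima at the two ends of the path at ωB97X-D/def2-SVP//B3LYP-D3(BJ)/def2-SVP in the gas phase.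

Let us turn to the geometry and take the carbon-carbon bond of the ring. The optimised structures have C2-C1 at 1.52 Å at the reactant end of the path and C2-C1 at 1.72 Å at the transition state. The forecast of 1.95 Å for C2-C1 came out 0.23 Å too long.

Across the ring sits the carbon-oxygen bond. Here the computed structures place C3-O6 at 1.44 Å at the reactant end of the path and C3-O6 at 2.23 Å at the transition state. The forecast of 2.30 Å for C3-O6 came out 0.07 Å too long, which counts as a hit.

Where on the path does the saddle point stand? For that question we go to bond orders, and charges are IAO charges and bond orders are Wiberg bond orders in the IAO basis, at B3LYP-D3(BJ)/def2-SVP. The saddle point carries a C2-C1 bond order of 0.67 at the transition state and a C3-O6 bond order of 0.24. Along the carbon chain of the emerging diene we read a C2-C9 bond order of 1.22, a C5-C3 bond order of 1.47 and a C9-C5 bond order of 1.38. In the emerging carbon dioxide, the saddle point has an O6-C1 bond order of 1.49. On the path itself, the path runs in one stage, and along the path C3-O6 changes before C2-C1. Counting each breaking bond against its own two ends, C2-C1 has made 30% of its change in bond order at the transition state, and C3-O6 has made 73% of its change in bond order. The two breaking bonds have made 52% of their change in bond order on average. The blind forecast that the transition state would be central holds: the saddle point is central.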